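Let us put the reaction on the board: `CS(=O)(=O)[N:8]=[N+:9]=[N-:6].C[C:7]#[C:2]Br>>CS(=O)(=O)[n:8]1[n:9][n:6][c:7](C)[c:2]1Br`. The azide `CS(=O)(=O)[N:8]=[N+:9]=[N-:6]` carries the methylsulfonyl group on N8, and N6 is its terminal nitrogen. The alkyne `C[C:7]#[C:2]Br` has a methyl group on C7 and bromine on C2. In the other member the alkyne `C[C:7]#[C:2]CC` keeps the methyl group on C7 and has an ethyl group on C2. Two bonds form, N8-C2 and N6-C7. We are changing one group, and it stands directly on C2, an atom that gains a bond.

From these structures the forecaster reasoned that the sulfonyl group would leave N6 the electrophilic end and N8 the nucleophilic end. It reasoned that bromine would pull on C2 and make that carbon the electrophilic partner for N8. The forecaster thought that a halogen would also make the triple bond easier to bend. The forecaster judged that the ethyl group would obstruct the approach to N8 and that the ethyl alkyne would be stiffer to bend. The forecaster expected the bromo member to have the lower barrier, and it guessed a definite gap between the two members.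

The setting, unless another is named: electronic energy, ωB97M-V/def2-TZVP//B3LYP-D3(BJ)/def2-SVP, the gas phase, with a barrier measured from the separated molecules. The blind forecast that the bromo member would have the lower barrier does not hold: the barrier in electronic energy above the separated molecules at ωB97M-V/def2-TZVP//B3LYP-D3(BJ)/def2-SVP in the gas phase for the ethyl member, 19.3 kcal/mol, is lower than that for the bromo member, 24.0 kcal/mol. As for the size of the gap, the blind forecast of 2.5 kcal/mol for the gap by which the bromo member would lie below the other, both barriers taken in electronic energy above the separated molecules at ωB97M-V/def2-TZVP//B3LYP-D3(BJ)/def2-SVP in the gas phase, came out 7.2 kcal/mol too large. In the calculation, the barrier in electronic energy above the separated molecules at ωB97M-V/def2-TZVP//B3LYP-D3(BJ)/def2-SVP in the gas phase of the bromo member lies 4.7 kcal/mol above that of the ethyl member. For comparison, the barrier in electronic energy above the separated molecules at B3LYP-D3(BJ)/def2-SVP in the gas phase for the bromo member, 17.3 kcal/mol, is higher than that for the ethyl member, 13.1 kcal/mol.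

Now we go to the transition states and take the forming bonds one at a time. The changed group stands on C2, and the bond at that carbon is N8-C2. N8-C2 at the transition state of the ethyl member, 2.29 Å, is longer than that bond at the transition state of the bromo member, 2.22 Å. At the other alkyne carbon we come to N6-C7, the bond between the terminal nitrogen and C7. N6-C7 at the transition state of the ethyl member, 2.12 Å, is shorter than that bond at the transition state of the bromo member, 2.16 Å. We can also hold the two bonds against each other inside each member. N6-C7 at the transition state of the ethyl member, 2.12 Å, is shorter than N8-C2, 2.29 Å, and N8-C2 at the transition state of the bromo member, 2.22 Å, is longer than N6-C7, 2.16 Å.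

Lengths are one measure; next we ask how far each bond has come. Bond orders are Wiberg bond orders in the IAO basis, at B3LYP-D3(BJ)/def2-SVP. The mean share of their change in bond order that the two forming bonds have made at the transition state of the ethyl member, 21%, and that at the transition state of the bromo member, 22%, are about the same. On position along the path, the transition state is early in both members. Inside the bromo member, at the transition state of the bromo member, N6-C7 and N8-C2 are about equally far along. How evenly do the two bonds change? The synchronicity at the transition state of the ethyl member, 0.85, is smaller than that at the transition state of the bromo member, 0.96.

Where does each step end? The bromo member gives `Cc1nnn(S(C)(=O)=O)c1Br` and the ethyl member gives `CCc1c(C)nnn1S(C)(=O)=O`. For these two products, the reaction energy in electronic energy between the separate, relaxed molecules of the two sides at ωB97M-V/def2-TZVP//B3LYP-D3(BJ)/def2-SVP in the gas phase for the ethyl member, -65.5 kcal/mol, is lower than that for the bromo member, -64.3 kcal/mol.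

Does the N8-C2 distance at the transition state go along with the barrier here?

In this pair the lower barrier in electronic energy above the separated molecules at ωB97M-V/def2-TZVP//B3LYP-D3(BJ)/def2-SVP in the gas phase goes with the longer N8-C2 distance at the transition state.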